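A naphthalene carbon and a branched acyl carbon sit on either side of the moving bond of compound P, `C[C@H:1](SC1=CC(=O)c2ccccc2C1=[O:4])[C:7](=[O:3])[NH:6][c:8]1c2ccccc2cc[cH:2]1`: N6 carries H6 and the ring carbon C8, while the carbonyl carbon C7, which holds O3, carries C1. That stereogenic carbon bears a methyl group, a hydrogen and a sulfur atom, and the sulfur leads to a naphthoquinone whose carbonyl oxygen O4 lies on the ring carbon next to the sulfur-bearing one. In compound Q, `C[C:12](C)(C)[C:11](=[O:10])[NH:14][c:15]1sc2c(c1C(N)=[O:9])CCCCC2`, N14 carries H14 and the thiophene carbon C15, and the carbonyl carbon C11, which holds O10, carries C12, the central carbon of a tert-butyl group. The ring carbon beside C15 holds a primary carboxamide ending in O9, and the thiophene is fused to a saturated carbon ring. In each the step is a turn around the carbon-nitrogen bond in an N-aryl amide. At the moving part each drawing offers a secondary amide with a hydrogen on nitrogen, an aromatic carbon as its partner, and a carbonyl oxygen facing them across the axis. Both geometries and energies are those of the neural network potential OrbMol v2. The acyl neighbour differs, for C1 keeps a hydrogen and C12 holds methyl groups alone, and the aromatic partner differs as well, a fused benzenoid ring in compound P and a sulfur ring in compound Q. The molecules differ in more than the groups beside the axis. The quinone of compound P and the carboxamide of compound Q each place a further oxygen within the reach of the turning hydrogen.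

The account of compound P opens with the carbonyl oxygen. The side of O3 of compound P is held by C8 in the form it leaves and by H6 in the form it reaches. At the saddle point C8 and H6 of compound P straddle the carbonyl plane and lean toward O3. The dihedral angle O3-C7-N6-H6 of compound P goes from about 170° in the form it leaves to 71° in the transition structure and to about 10° in the form it reaches. In the form it leaves the torsion angle O3-C7-N6-C8 of compound P is about 10°, at the transition state -66°, in the form it reaches about -175°. How does the amide bond answer to the turn? At the saddle point C7-N6 of compound P comes to 1.43 Å; it is 1.36 Å in the form it leaves and 1.36 Å in the form it reaches. The total of the bond angles around N6 of compound P goes from 357° in the form it leaves to about 345° at the saddle point and to 360° in the form it reaches. At the transition state C7-O3 of compound P comes to 1.20 Å; it is 1.22 Å in the form it leaves and 1.22 Å in the form it reaches, and in the form it leaves C7-C1 of compound P is 1.53 Å, at the transition state 1.51 Å, in the form it reaches 1.52 Å. How does the hydrogen on nitrogen stand toward the quinone oxygen along the path? H6···O4 of compound P reads 2.2 Å in the transition state, against 3.2 Å in the form it leaves and 3.4 Å in the form it reaches. A turn about N6-C8 of compound P comes with the motion. In the form it leaves the departure from flat about N6-C8 of compound P is about 45°, at the saddle point about 15°, in the form it reaches about 75°. Gas-phase electronic energy is meant, counted from the starting minimum. The path climbs over a barrier of 14.5 kcal/mol for compound P. A single starting conformer stands behind each barrier. The end of compound P lies at 0.2 kcal/mol against the start, which counts as level. The potential approximates ωB97M-V with def2-TZVPD.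

The tert-butyl amide on the thiophene follows the same order of description. C15 and H14 of compound Q trade places: C15 is on the side of O10 in the form it leaves, H14 in the form it reaches. The torsion angle O10-C11-N14-H14 of compound Q reads 40° at the saddle point, against about -175° in the form it leaves and about 5° in the form it reaches. In the form it leaves the torsion O10-C11-N14-C15 of compound Q is about 0°, at the saddle point -91°, in the form it reaches about 165°. What happens to the amide bond here? C11-N14 of compound Q is 1.36 Å in the form it leaves, 1.44 Å at the saddle point and 1.39 Å in the form it reaches. The angle sum at N14 of compound Q moves from 360° through about 345° at the transition state to 358°. At the saddle point C11-O10 of compound Q comes to 1.20 Å; it is 1.22 Å in the form it leaves and 1.21 Å in the form it reaches, and at the transition state C11-C12 of compound Q comes to 1.53 Å; it is 1.53 Å in the form it leaves and 1.54 Å in the form it reaches. How does the hydrogen on nitrogen stand toward the carboxamide oxygen? H14···O9 of compound Q goes from 1.9 Å in the form it leaves to 1.9 Å at the saddle point and to 3.5 Å in the form it reaches. The group joined through C12-C11 of compound Q turns as well, and a turn about N14-C15 of compound Q comes with the motion. The profile gives a 19.5 kcal/mol barrier for compound Q and 7.5 kcal/mol for the reverse step of compound Q. Counted from the start, the final form of compound Q is 12.0 kcal/mol higher. Each molecule has one located saddle point here, and others may exist. Set side by side, the naphthyl amide and the thiophene amide compare as follows. From compound P to compound Q the barrier goes up by 5.0 kcal/mol.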